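The discussion starts at the reactant end of the path, with both partners intact and each hydrogen on the carbon that carries it in the drawing: `C[C:4]1=[CH:2][CH:3]=[C:13](C(F)(F)F)[CH2:11][CH2:1]1.O=C1OC(=O)[CH:12]=[CH:9]1>>C[c:4]1[cH:2][cH:3][c:13](C(F)(F)F)[cH:11][cH:1]1.O=C1OC(=O)[CH2:12][CH2:9]1`. The step drawn here, read from left to right, is a transfer of two hydrogens from a dihydroarene to an alkene, drawn as one step.

The six-membered carbon ring on the left holds two double bonds, C4-C2 and C3-C13, joined through C2-C3. C4 bears a methyl group and C13 a trifluoromethyl group. The two remaining ring atoms, C11 and C1, are saturated carbons bonded to each other, with C1 next to C4 and C11 next to C13. Each of them holds two hydrogens, and one of each pair moves: H11 on C11 and H1 on C1. The other reactant is a five-membered anhydride ring whose two carbonyl groups flank the double bond C9-C12.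

Four bonds to hydrogen change. H11-C9 and H1-C12 form; H11-C11 and C1-H1 break. C9-C12 drops to a single bond, and the carbon ring comes out as a benzene ring. As drawn, H11 travels from C11 to C9 and H1 from C1 to C12. Two hydrogens have to cross from one molecule to the other, and what is open is where the transition state lies, how far the bonds have come there, and how they move relative to one another.

For all that follows, energies are given in electronic energy at B3LYP-D3(BJ)/def2-SVP in the gas phase and a barrier is counted from the complex of the two partners, unless something else is named. Also, bond orders are Wiberg bond orders in the IAO basis.

The atoms to look at are H11 and H1, each with its old carbon and its new one. In the calculation, at 6% of the stretch of the path in which the bonds change, the electronic energy at B3LYP-D3(BJ)/def2-SVP in the gas phase is 13.9 kcal/mol above the complex of the two partners, with H11-C9 at 1.92 Å (bond order 0.05), H1-C12 at 1.96 Å (0.05), H11-C11 at 1.11 Å (0.87), C1-H1 at 1.11 Å (0.88).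

Where does the transition state lie? The transition state is reached at 51% of the stretch of the path in which the bonds change. The calculation finds a barrier that comes to 28.0 kcal/mol above the complex of the two partners, in electronic energy at B3LYP-D3(BJ)/def2-SVP in the gas phase. Right beside it stands a barrier that comes to 36.6 kcal/mol above the complex of the two partners, in electronic energy at ωB97M-V/def2-TZVP//B3LYP-D3(BJ)/def2-SVP in the gas phase.

How far have the four bonds come by that point? The four forming and breaking bonds have made 41% of their change in bond order at the transition state, on average: by that measure (under 40% early, over 60% late) it is central; where it lies on the way, in per cent of the stretch, is another measure. Do the two breaking bonds stand equally far along there? At the transition state, H11-C11 and C1-H1 are about equally far along. And how does C1-H1 stand against H1-C12, the two bonds at H1? C1-H1 and H1-C12 are about equally far along at the transition state. For H11 and H1, at 51% of the stretch of the path in which the bonds change, the electronic energy at B3LYP-D3(BJ)/def2-SVP in the gas phase is 28.0 kcal/mol above the complex of the two partners, with H11-C9 at 1.44 Å (bond order 0.39), H1-C12 at 1.51 Å (0.33), H11-C11 at 1.32 Å (0.51), C1-H1 at 1.28 Å (0.57).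

At 51% of that stretch the path is not yet at its end: the energy there lies 64.7 kcal/mol above the minimum at the product end of the path. The step comes with a -36.7 kcal/mol reaction energy between the minima at the two ends of the path, in electronic energy at B3LYP-D3(BJ)/def2-SVP in the gas phase.

Do the bonds change together or one after the other? Along the path H11-C9 and H1-C12 change together, and along the path H11-C11 and C1-H1 change together. Along the path the bonds change in one stage.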